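Both paths start from the same pair of molecules, `O=[C:6]=[CH2:1]` and `FC[C:4]#[CH:9]`. One molecule has a methylene carbon, C1, doubly bonded to the carbonyl carbon, C6. The other has a triple bond between C4, which carries the fluoromethyl group, and C9, which carries a hydrogen. Either way two new bonds form, each joining one of C1 and C6 to one end of the triple bond. On both paths C1-C6 drops to a single bond and C4-C9 drops to a double bond. Either way the drawn product holds a ring of four carbon atoms.

The fork lies in which end of the triple bond meets the carbonyl carbon. The unsubstituted carbon can go there: `O=[C:6]=[CH2:1].FC[C:4]#[CH:9]>>O=[C:6]1[CH2:1][C:4](CF)=[CH:9]1`. On this path C1-C4 forms, C6-C9 forms, and the product is `O=C1C=C(CF)C1`, with the fluoromethyl group across the ring from the carbonyl carbon. Or the substituted carbon can go there: `O=[C:6]=[CH2:1].FC[C:4]#[CH:9]>>O=[C:6]1[CH2:1][CH:9]=[C:4]1CF`. On this path C1-C9 forms, C6-C4 forms, and the product is `O=C1CC=C1CF`, with the fluoromethyl group on the ring carbon next to the carbonyl carbon. Two questions are open. How high does each barrier stand? And in what do the two transition states differ?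

The bonds come first, and for them one convention applies: the bond orders are of Wiberg's kind, in the IAO basis and the charges are IAO charges, at B3LYP-D3(BJ)/def2-SVP. Take the path to `O=[C:6]1[CH:9]=[C:4](CF)[CH2:1]1`, where C6 meets C9 and C1 meets C4. How far have these two bonds come? In the optimised structure, C6-C9 has made 59% of its change in bond order at the transition state of the unsubstituted carbon to carbonyl carbon path, and C1-C4 has made 26% of its change in bond order.

The path to `O=[C:6]1[CH2:1][CH:9]=[C:4]1CF` pairs the atoms the other way round: C6 meets C4 and C1 meets C9. Here the calculation finds that C6-C4 has made 60% of its change in bond order at the transition state of the substituted carbon to carbonyl carbon path, and C1-C9 has made 30% of its change in bond order.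

How high do the two transition states stand? Barriers are counted from the separated molecules; unless something else is named they are given in electronic energy, in the gas phase, at ωB97M-V/def2-TZVP//B3LYP-D3(BJ)/def2-SVP. Both barriers can now be set side by side: the barrier in electronic energy above the separated molecules at ωB97M-V/def2-TZVP//B3LYP-D3(BJ)/def2-SVP in the gas phase on the substituted carbon to carbonyl carbon path, 31.5 kcal/mol, and that on the unsubstituted carbon to carbonyl carbon path, 31.0 kcal/mol, are about the same.

What does the gap come to? Computed directly, the barrier in electronic energy above the separated molecules at ωB97M-V/def2-TZVP//B3LYP-D3(BJ)/def2-SVP in the gas phase of the unsubstituted carbon to carbonyl carbon path and that of the substituted carbon to carbonyl carbon path lie 0.5 kcal/mol apart, which counts as about the same. Does this pair of barriers single out one path? The unsubstituted carbon to carbonyl carbon path and the substituted carbon to carbonyl carbon path lie too close to name a winner.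

That leaves the transition states themselves. Where does each stand on the way from the starting molecules to its product? The transition state is central in both paths.

On each path one new bond starts from C6 and the other from C1. Which of the two has come further? C6-C9 is further along than C1-C4 at the transition state of the unsubstituted carbon to carbonyl carbon path, and at the transition state of the substituted carbon to carbonyl carbon path, C1-C9 is less advanced than C6-C4.

What of the charges on the four reacting carbons? For the carbonyl carbon, the charge on C6 at the transition state of the substituted carbon to carbonyl carbon path, 0.35 e, and that at the transition state of the unsubstituted carbon to carbonyl carbon path, 0.35 e, are about the same. The remaining three carbons are best read path by path. The path to `O=[C:6]1[CH:9]=[C:4](CF)[CH2:1]1` shows a charge of -0.43 e on C1 at the transition state of the unsubstituted carbon to carbonyl carbon path, a charge of -0.17 e on C9 and a charge of 0.08 e on C4. The path to `O=[C:6]1[CH2:1][CH:9]=[C:4]1CF` shows a charge of -0.41 e on C1 at the transition state of the substituted carbon to carbonyl carbon path, a charge of -0.02 e on C4 and a charge of -0.09 e on C9.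

And what of the two ring products, measured against the starting pair? The reaction energy in electronic energy between the separate, relaxed molecules of the two sides at ωB97M-V/def2-TZVP//B3LYP-D3(BJ)/def2-SVP in the gas phase on the substituted carbon to carbonyl carbon path, -39.8 kcal/mol, is higher than that on the unsubstituted carbon to carbonyl carbon path, -40.9 kcal/mol.

The barriers can also be read at the geometry's own level: the barrier in electronic energy above the separated molecules at B3LYP-D3(BJ)/def2-SVP in the gas phase on the substituted carbon to carbonyl carbon path, 24.7 kcal/mol, and that on the unsubstituted carbon to carbonyl carbon path, 24.2 kcal/mol, are about the same.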